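How high is the barrier for this step at cobalt? We begin at the board, with the drawing.

`[CoH:5]<-1(<-[CH2:6]=[CH:1]1Cc1ccc(OC(c2ccccn2)=O)c(c1)OC)(<-[C-:2]#[O+])(<-[P:4](C)(C)C)<-[C-]#[O+]>>[Co:5](<-[P:4](C)(C)C)([C@@H:1](Cc1cc(OC)c(OC(=O)c2ncccc2)cc1)[CH3:6])(<-[C-:2]#[O+])<-[C-]#[O+]`

Arrows mark atoms through which ligands lend electrons to the metal, and arrows from neighbouring carbons stand together for one side-on hold. We read the start first: Co5 carries H5 and holds the alkene C1-C6 side-on. The ligands of Co5 at the start include trimethylphosphine and two carbon monoxide ligands. We mark C2 as one of the carbonyl carbons and keep it as our reference. C6 is the terminal methylene of the alkene, and C1 carries a benzyl group whose ring holds a methoxy group and a picolinate ester. In kind, the step is an insertion of an alkene into a cobalt-hydrogen bond that gives the branched alkyl. C6-H5 forms while Co5-H5 and Co5-C6 turn into an agostic contact. In the end drawing, Co5 holds C1 directly and C6 has become a methyl group on C1, while the ester and the pyridine ring stay as they were.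

What does the drawing leave open for us? Is the alkene already in line with H5 at the start, or must it turn first? Where does P4 stand relative to H5, before and after? Does H5 lose touch with Co5 once it sits on C6? Which spin state do we take?

Energies and geometries were produced by OrbMol v2 (a neural network potential); OrbMol v2 approximates ωB97M-V/def2-TZVPD, and a small network trained at this level on like steps corrected geometries and energies alike. All three points were computed with paired spins, as a singlet. At the start the alkene is already lined up with the bond from Co5 to H5. At the start P4 stands opposite H5 on Co5, and at the end it stands beside H5.

We take the metal and the moving hydrogen together. In the first minimum Co5-H5 is 1.47 Å, at the saddle point 1.49 Å, in the second minimum 1.74 Å. At the saddle point Co5-C6 stands at 2.12 Å; it is 2.20 Å in the first minimum and 2.20 Å in the second minimum. The angle Co5-H5-C6 measures 86° in the transition structure, and at the transition state the angle C1-Co5-H5 comes to 88°. Now we turn to the carbons. C6-H5 runs from 1.61 Å in the transition structure to 1.16 Å in the second minimum. In the first minimum C1-C6 is 1.36 Å, at the saddle point 1.40 Å, in the second minimum 1.50 Å. Co5-C1 passes from 2.08 Å in the transition structure to 1.95 Å in the second minimum. Our reference carbon reads as follows. In the first minimum Co5-C2 is 1.76 Å, at the transition state 1.78 Å, in the second minimum 1.78 Å. At the end H5 and C6 are held by Co5 in an agostic contact, which the drawing leaves out.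

We come back to the opening question with the energies. Gas-phase electronic energy is meant, counted from the first minimum. The step passes through a saddle point 2.9 kcal/mol above the start. A single starting conformer stands behind the barrier. The second minimum sits 5.3 kcal/mol below the first, which leaves 8.2 kcal/mol for the reverse step. In one direction, forward or back, the barrier lies near the method's error. Zero-point energy is not part of the electronic energies, while a hydrogen moves in this step.

The other steps of the cycle were not computed. Forms with the ligands rearranged were not computed. No other reactive group of the molecule was tested. The drawing fixed which carbon ends on cobalt, and the calculation did not choose it.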